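Start with what the drawing shows. In `C1CC1[C:1]([CH:6]=[CH2:8])=[CH2:7].O=C[CH:5]=[CH2:2]>>O=C[C@@H:5]1[CH2:8][CH:6]=[C:1](C2CC2)[CH2:7][CH2:2]1` the diene `C=CC(=C)C1CC1` meets `C=CC=O`, and in `CS(=O)(=O)[C:1]([CH:6]=[CH2:8])=[CH2:7].O=C[CH:5]=[CH2:2]>>CS(=O)(=O)[C:1]1=[CH:6][CH2:8][C@H:5](C=O)[CH2:2][CH2:7]1` the diene `[CH2:8]=[CH:6][C:1](=[CH2:7])S(C)(=O)=O` meets that same partner. The cyclopropyl group of the one and the methylsulfonyl group of the other stand on C1, the inner diene carbon. That group is the only change. C8-C5 and C7-C2 are the two bonds that form, closing a ring of six atoms with C1 in it. C1 carries the group and is bonded to C7, which gains a new bond; C8 lies beyond C6.

What should such a change do to the barrier? The forecaster reasoned that the barrier would depend mainly on how well the occupied orbital of the diene could pair with the empty orbital of the partner. It reasoned that the cyclopropyl group would give density to the diene and raise that orbital. The forecaster expected the methylsulfonyl group to pull density out of the diene and lower that orbital. The forecaster concluded that the cyclopropyl member would have the lower barrier by a moderate gap.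

What follows is electronic energy at ωB97M-V/def2-TZVP on geometries from B3LYP-D3(BJ)/def2-SVP in the gas phase wherever nothing else is named, with each barrier counted from the separated molecules. The members are compared by their exo transition states, and the endo ones are left out. The blind forecast that the cyclopropyl member would have the lower barrier does not hold: the barrier in electronic energy above the separated molecules at ωB97M-V/def2-TZVP//B3LYP-D3(BJ)/def2-SVP in the gas phase for the cyclopropyl member, 16.5 kcal/mol, is higher than that for the methylsulfonyl member, 14.2 kcal/mol. On the size of the gap, the blind forecast of 3.0 kcal/mol for the gap by which the cyclopropyl member would lie below the other, both barriers taken in electronic energy above the separated molecules at ωB97M-V/def2-TZVP//B3LYP-D3(BJ)/def2-SVP in the gas phase, came out 5.3 kcal/mol too large. From one member to the other, the barrier in electronic energy above the separated molecules at ωB97M-V/def2-TZVP//B3LYP-D3(BJ)/def2-SVP in the gas phase of the cyclopropyl member lies 2.3 kcal/mol above that of the methylsulfonyl member.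

A gap between two barriers says nothing yet about the bonds, and each transition state has to be asked about them. By bond order is meant the Wiberg bond order in the IAO basis, at B3LYP-D3(BJ)/def2-SVP. C7-C2 is the new bond next to the group, and C8-C5 the one beyond it: which has come further in each member? At the transition state of the cyclopropyl member, C7-C2 is further along than C8-C5, and at the transition state of the methylsulfonyl member, C7-C2 is further along than C8-C5. Does the group shift how much of each change has been made? The two members are about the same in the mean share of their change in bond order that the two forming bonds have made, the share of its change in bond order that C8-C5 has made and the share of its change in bond order that C7-C2 has made, all at the transition state. The transition state is early in both members.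

Next, how evenly do the two forming bonds share the work? The synchronicity at the transition state of the cyclopropyl member, 0.62, is smaller than that at the transition state of the methylsulfonyl member, 0.70. And where does the step end? The reaction energy in electronic energy between the separate, relaxed molecules of the two sides at ωB97M-V/def2-TZVP//B3LYP-D3(BJ)/def2-SVP in the gas phase for the methylsulfonyl member, -49.6 kcal/mol, is lower than that for the cyclopropyl member, -46.0 kcal/mol.

One more question: what barriers does the geometry's own method give? The barrier in electronic energy above the separated molecules at B3LYP-D3(BJ)/def2-SVP in the gas phase for the cyclopropyl member, 8.8 kcal/mol, is higher than that for the methylsulfonyl member, 7.1 kcal/mol.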